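Groups at the reacting atoms, straight off the drawing: `C[N+:7](=[CH2:4])[N-:6]C(=O)C(F)(F)F.Fc1ccc([C:3]#[CH:1])cc1>>C[N:7]1[CH2:4][C:3](c2ccc(F)cc2)=[CH:1][N:6]1C(=O)C(F)(F)F`. In the left-hand molecule, N7 carries the formal plus charge, a methyl group and a double bond to C4, a methylene end with two hydrogens and no other substituent. N6, bonded to N7, carries the formal minus charge and a trifluoroacetyl group, with the carbonyl carbon attached directly to N6. The other molecule is a terminal alkyne: C3 bears a para-fluorophenyl ring and C1 bears a hydrogen. As drawn, from left to right, this step is a 1,3-dipolar cycloaddition of an azomethine imine to an alkyne.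

Note to self on the pairing: the three-atom unit C4, N7, N6 meets the two alkyne carbons through its two ends, and the labels fix which end goes where. The methylene end C4 bonds to the aryl-bearing C3, and the acylated nitrogen N6 bonds to C1, the carbon with the hydrogen. Two bonds form, C4-C3 and N6-C1. C4-N7 drops to a single bond, and C3-C1 goes from triple to double. What is new in the product is a five-membered ring holding both nitrogens, now free of formal charges, with one carbon-carbon double bond in it. C3 now bears C4 and the aryl ring; C1 bears N6 and its hydrogen.

Electronic energies in the gas phase, barriers from the separated molecules; both levels on geometries from B3LYP-D3(BJ)/def2-SVP. +3.9 kcal/mol: by so much this step's barrier moves from B3LYP-D3(BJ)/def2-SVP, 7.6 kcal/mol, to B3LYP-D3(BJ)/def2-TZVP, 11.5 kcal/mol. That move has a median of +4.2 kcal/mol in its class (392 steps computed alike) and runs from +3.2 kcal/mol to +5.2 kcal/mol in eight of ten: this step lies inside that span. For a next step of this class computed alike, add the class's median to its barrier at B3LYP-D3(BJ)/def2-SVP and allow 1.0 kcal/mol either way for the barrier at B3LYP-D3(BJ)/def2-TZVP: of the steps counted, eight of ten or more bear that out. With nothing added this step's barriers at B3LYP-D3(BJ)/def2-SVP and at B3LYP-D3(BJ)/def2-TZVP lie 3.9 kcal/mol apart; after the median is added the sum, 11.8 kcal/mol, stands 0.3 kcal/mol away, within the allowance. The 392 steps counted include this step.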